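How do I read this step off its two sides, atom by atom?

Start with the groups on and next to the reacting atoms, as drawn: `O=[C:1]=[CH:2]C(F)(F)F.C[C:5](F)=[C:8]=O>>C[C@@:5]1(F)[C:1](=O)[C@H:2](C(F)(F)F)[C:8]1=O`. The step drawn here, read from left to right, is a [2+2] cycloaddition of two ketenes to a cyclobutane-1,3-dione.

The left side holds two separate molecules. In the ketene with the trifluoromethyl group, C1 is the central carbon, the one bearing the oxygen, and C2 is the end carbon, which carries one hydrogen and the trifluoromethyl group. In the ketene with the fluorine, C8 is the central carbon, again bearing an oxygen, and C5 is the end carbon, which carries a methyl group and a fluorine atom. The right side holds one molecule with a four-membered carbon ring. Its ring atoms run C1, C2, C8, C5. Two bonds form. The new bond C2-C8 joins the end carbon of the ketene with the trifluoromethyl group to the central carbon of the ketene with the fluorine. The new bond C1-C5 joins the central carbon of the ketene with the trifluoromethyl group to the end carbon of the ketene with the fluorine. C2-C1 drops to a single bond, and C5-C8 drops to a single bond. The product is drawn with a defined configuration at C5 and at C2, the two ring carbons that carry the substituents.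

Both reaction energies are taken between the separate, relaxed molecules of the two sides, the reactant side's energy being taken off the product side's; in this class two molecules become one; the level is B3LYP-D3(BJ)/def2-SVP in the gas phase, for geometries and harmonic frequencies too. This step's reaction energy: -34.1 kcal/mol in electronic energy, -30.9 kcal/mol with zero-point energy; the correction is +3.2 kcal/mol. Every vibration keeps some energy even at absolute zero, its zero-point energy; two molecules end as one, so free motion has turned into further vibrations, and the product side holds more zero-point energy. Over all 22,029 computed steps in which two molecules become one, whatever their class, none larger than 28 non-hydrogen atoms, the median of the corrections is +4.5 kcal/mol and four in five fall between +3.4 kcal/mol and +5.6 kcal/mol; where no class is known, add 4.5 kcal/mol to the electronic reaction energy and keep a margin of 1.1 kcal/mol. That count is mostly of cycloadditions, though, and a whole class of any kind can lie outside its margin. Within the class, over 52 counted steps, the correction has its median at +3.4 kcal/mol; +3.2 kcal/mol to +3.7 kcal/mol holds four of five; this step lies at the lower end of that range. The class's rule gives a further step's reaction energy with zero-point energy as its electronic reaction energy plus 3.4 kcal/mol, give or take 0.3 kcal/mol (how far that range reaches from its median); it is the correction's spread that the margin measures: how accurate the reaction energy is at this level is another matter. On this step the coarser rule gives -29.6 kcal/mol against -30.9 kcal/mol computed: 1.3 kcal/mol apart, outside the coarser rule's margin of 1.1 kcal/mol. With the class known, -34.1 kcal/mol plus 3.4 kcal/mol comes to -30.7 kcal/mol, which leaves 0.2 kcal/mol to the computed -30.9 kcal/mol, inside the class's margin of 0.3 kcal/mol; of the two the class's rule lands nearer.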